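Read from the structures as drawn, the case is `CC(C)C[C:9](=[O:7])[CH:6]=[C:1]=[O:4].[CH:2]#[CH:5]>>CC(C)C[c:9]1[o:7][cH:2][cH:5][c:1](=[O:4])[cH:6]1`, with an isobutyl group on the carbonyl carbon C9 and a single hydrogen on the neighbouring carbon C6. As drawn, from left to right, this step is a [4+2] cycloaddition of an alpha-oxoketene with an alkyne to a 4H-pyran-4-one.

The oxoketene, `CC(C)C[C:9](=[O:7])[CH:6]=[C:1]=[O:4]`, has a chain of three carbons, C9, C6 and C1. C9 bears O7 as a ketone oxygen, and the methylene carbon of the isobutyl group is bonded directly to it. C6, the middle carbon, is joined to C9 by a single bond and to C1 by a double bond. C1 is the ketene carbon: it bears O4 by a double bond and carries no hydrogen. The alkyne, `[CH:2]#[CH:5]`, is ethyne itself: C2 and C5 share a triple bond, and each bears one hydrogen and no other group. Neither molecule carries a formal charge.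

Two bonds form between the molecules. O7-C2 joins the ketone oxygen to one alkyne carbon, and C1-C5 joins the ketene carbon to the other. Within the oxoketene, O7-C9 drops to a single bond, C9-C6 rises to a double bond, and C6-C1 drops to a single bond. C2-C5 is a triple bond in the alkyne and a double bond in the product. No bond of the isobutyl group is among those that change, and no bond to hydrogen forms or breaks.

New in the product, `CC(C)C[c:9]1[cH:6][c:1](=[O:4])[cH:5][cH:2][o:7]1`, is a six-membered ring containing O7 as its ring oxygen, with the isobutyl group on C9 beside that oxygen and O4 as a ring ketone oxygen on C1. Both barriers count from the separated molecules, at B3LYP-D3(BJ)/def2-SVP in the gas phase, with geometries and harmonic frequencies of that level; in this class two molecules meet at the saddle point. Vibrations keep half a quantum each even at absolute zero: the zero-point energy; its change on the way to the saddle point goes into the barrier. In electronic energy 14.4 kcal/mol, with zero-point energy 15.8 kcal/mol: this reaction's correction comes to +1.4 kcal/mol. 239 reactions of the class are counted: their median correction is +1.0 kcal/mol, and four of five run from +0.7 kcal/mol to +1.3 kcal/mol. What to try on a further reaction of the class: add 1.0 kcal/mol, allow a margin of 0.3 kcal/mol; at least four cases in five stayed inside that. Here: 15.4 kcal/mol by the sum, 15.8 kcal/mol by the calculation: 0.4 kcal/mol apart, outside the margin.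

How often such an estimate holds was counted on some computed cases of the class; for further cases it may hold less often.

With the geometries unchanged, a better level, ωB97M-V/def2-TZVP, gives this step an electronic barrier of 22.1 kcal/mol.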